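A: Start from the drawing, `CC(C)(C)O[C:8]#[C:6][CH2:4][O:1][CH:2]=[CH2:7]`. C8 is an alkyne carbon that carries a tert-butoxy group. C6 is the other alkyne carbon and is joined to the methylene C4. C4 hangs on the ether oxygen O1, and O1 carries the vinyl group made of C2 and C7.

B: And the product?

A: It is `CC(C)(C)O[C:8]([CH2:7][CH:2]=[O:1])=[C:6]=[CH2:4]`. C7-C8 forms and O1-C4 breaks. C2-O1 rises to a double bond, which gives the aldehyde. C4-C6 rises to a double bond and C6-C8 drops to a double bond, which gives the allene. C7-C2 drops to a single bond. The reacting atoms form a ring of six atoms at the transition state.

B: What would someone say who has only these drawings?

A: The forecaster pictured a pericyclic rearrangement with a single transition state and no intermediate, so it expected the path to run in one stage. The forecaster reasoned that cleavage at the propargylic carbon would put positive character on the three-carbon unit and negative character on the fragment with the oxygen. It thought that the alkoxy oxygen on C8 would stabilise that positive character, while it assumed that nothing would pull the new carbon-carbon bond forward. The cleavage was therefore expected to run ahead of the bond formation.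

B: And the position of the saddle point?

A: The forecaster argued that the alkyne would have to bend and the enol ether would have to twist, so it expected a central transition state. For the height, the forecaster judged that an alkyne should be a poorer partner than an alkene, and it thought that the alkoxy group would ease the climb.

B: Then the conventions, before any number.

A: For the energies, barriers are counted from the minimum at the reactant end of the path; unless something else is named they are given in electronic energy, in the gas phase, at B3LYP-D3(BJ)/def2-SVP. For the bonds, bond orders are Wiberg bond orders in the IAO basis and charges are IAO charges.

B: How high is the top of the path?

A: The calculation finds a barrier of 26.1 kcal/mol in electronic energy above the minimum at the reactant end of the path at B3LYP-D3(BJ)/def2-SVP in the gas phase. On the same geometries, the second level yields a barrier of 30.0 kcal/mol in electronic energy above the minimum at the reactant end of the path at ωB97M-V/def2-TZVP//B3LYP-D3(BJ)/def2-SVP in the gas phase. As to the height, the blind forecast of 27.0 kcal/mol for the barrier in electronic energy above the minimum at the reactant end of the path at B3LYP-D3(BJ)/def2-SVP in the gas phase lies 0.9 kcal/mol over the calculated value and counts as a hit.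

B: Where on the path is that top?

A: The transition state comes at 39% of the stretch of the path in which the bonds change. On its position, the blind forecast that the transition state would be central does not hold: judged by how far the bond changes have come, the transition state is early.

B: Now walk past it. What do the two sigma bonds look like beyond the top?

A: Look at both contacts of the six-atom ring: at 51% of the stretch of the path in which the bonds change the electronic energy at B3LYP-D3(BJ)/def2-SVP in the gas phase is 23.4 kcal/mol above the minimum at the reactant end of the path, with C7-C8 at 2.02 Å (bond order 0.52), O1-C4 at 1.92 Å (0.34).

B: Does either bond have a marker of its own?

A: Yes: O1-C4 reaches half of its change at 43% of the stretch of the path in which the bonds change, and C7-C8 reaches half of its change at 50% of that stretch. Concerning the sequence, the blind forecast that O1-C4 would change before C7-C8 along the path has the numbers leaning in its favour: they put O1-C4 ahead, though not by enough on every measure for a firm call.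

B: Next the product end, where the aldehyde and the allene should be recognisable. Where do the atoms stand there?

A: Near the end of the stretch, at 99% of the stretch of the path in which the bonds change the electronic energy at B3LYP-D3(BJ)/def2-SVP in the gas phase is 5.8 kcal/mol below the minimum at the reactant end of the path, with C7-C8 at 1.56 Å (bond order 0.92), O1-C4 at 2.40 Å (0.04).

B: Is there any stop on the way?

A: The blind forecast that the path would run in one stage holds: the path has a single stage.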